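`Fc1ccc([N:7]=[N+:8]=[N-:3])cc1.C/[CH:4]=[CH:1]/C=O`

What happens in the ring of five atoms where this azide meets this aldehyde?

The ring holds N7, N8 and N3 from one molecule and C1 and C4 from the other, and the whole reaction as drawn is `Fc1ccc([N:7]=[N+:8]=[N-:3])cc1.C/[CH:4]=[CH:1]/C=O>>C[C@@H:4]1[N:3]=[N:8][N:7](c2ccc(F)cc2)[C@H:1]1C=O`. As drawn, from left to right, this step is a 1,3-dipolar cycloaddition of an azide to an alkene.

The azide is `[N-:3]=[N+:8]=[N:7]c1ccc(F)cc1`, a benzene ring with a fluorine atom and, opposite it, a chain of three nitrogens. N7 is the chain atom bonded to the benzene ring, N8 is the middle atom with a formal positive charge, and N3 is the outer atom with a formal negative charge. The alkene partner is `C/[CH:4]=[CH:1]/C=O`, an aldehyde whose C1-C4 double bond, drawn trans, bears the formyl group on C1 and a methyl group on C4.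

The product is `C[C@@H:4]1[N:3]=[N:8][N:7](c2ccc(F)cc2)[C@H:1]1C=O`, a single molecule holding every atom of the two partners. Two bonds are new on this side: N7-C1 forms and N3-C4 forms. On the product side, N7-N8 drops to a single bond, and C1-C4 drops to a single bond. The formal charges on N8 and N3 are gone from the drawing of the product. C1 and C4 are both stereocentres in the product as drawn, each with its configuration fixed in the drawing.

Both reaction energies are taken between the separate, relaxed molecules of the two sides, the reactant side's energy being taken off the product side's; geometries, harmonic frequencies and energies are all computed at B3LYP-D3(BJ)/def2-SVP in the gas phase; the class is one in which two molecules become one. This step's reaction energy: -22.9 kcal/mol in electronic energy, -19.2 kcal/mol with zero-point energy; the correction is +3.7 kcal/mol. Every vibration keeps some energy even at absolute zero, its zero-point energy; two molecules end as one, so free motion has turned into further vibrations, and the product side holds more zero-point energy. Leaving the class aside and counting all 22,029 computed steps in which two molecules become one, none larger than 28 non-hydrogen atoms, the corrections have their median at +4.5 kcal/mol; +3.4 kcal/mol to +5.6 kcal/mol holds four in five; where no class is known, add 4.5 kcal/mol to the electronic reaction energy and keep a margin of 1.1 kcal/mol. That margin comes from the classes counted, most of them cycloadditions, and holds less often outside them. Among 636 counted steps of this class the median correction is +4.0 kcal/mol; +3.6 kcal/mol to +4.5 kcal/mol holds four in five; this step lies inside that range. Knowing the class sharpens the estimate: add 4.0 kcal/mol to the electronic reaction energy of a further step to reach the one with zero-point energy, margin 0.5 kcal/mol, that range's farthest reach from its median; such a margin covers the correction alone and says nothing of how accurate either reaction energy is. On this step the coarser rule gives -18.4 kcal/mol against -19.2 kcal/mol computed: 0.8 kcal/mol apart, inside the coarser rule's margin of 1.1 kcal/mol. The class's rule, worked likewise: -22.9 kcal/mol plus 4.0 kcal/mol gives -18.9 kcal/mol, 0.3 kcal/mol from the computed -19.2 kcal/mol, inside the class's margin of 0.5 kcal/mol; on this step the class's rule is the closer of the two.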